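Let us begin with what hangs on the two central carbons in `[H]/N=[C:3](\[CH:2]=[O:9])[NH:5]C.C[OH:6]>>[H]/N=[C:3](/[O:6]C)[CH:2]([OH:9])[NH:5]C`. On the left, C3 carries three neighbours: the imine nitrogen with its hydrogen, N5 with its methyl group and its own hydrogen, and C2. C2 is an aldehyde carbon, with one hydrogen, and it is double-bonded to O9. So the two carbons sit side by side, and N5 sits on one of them, right next to the other. The partner is methanol, where O6 carries a methyl group and H6.

On the right, C3 still carries the imine nitrogen, and both sides show that group unchanged. Its other substituent is now the methoxy group, attached through O6. C2 now bears N5 and a hydroxyl group, made of O9 and the former H6. Let us keep the atom labels on the board, since we will need them all the way along.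

Now we count what the drawing demands. C2-N5 forms, C3-O6 forms and O9-H6 forms. O6-H6 breaks and N5-C3 breaks. C2-O9 drops to a single bond. The methylamino group has moved from C3 to its neighbour, the methanol oxygen has taken its place on C3, and the methanol hydrogen has ended up on the aldehyde oxygen.

We have a blind forecast to put beside these drawings. The forecaster pictured one many-centred rearrangement around a single transition state. It reasoned that so much reorganisation in one stroke would be hard to pass. It argued that a proton transfer between two oxygens would be costly as well, and it expected a barrier to match. The forecaster reasoned that the proton would become mobile only after O6 had engaged C3. The O6-H6 bond should then loosen before the O9-H6 bond was complete. The forecaster thought the product less conjugated than the reactant, so the step should be uphill and the transition state should lie late. It expected the attack of O6 and the migration of N5 to come first. It expected the proton relay to follow on the downhill side, which would make a path in two stages.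

Two conventions go on the board now. What follows is electronic energy at B3LYP-D3(BJ)/def2-SVP in the gas phase wherever nothing else is named, with each barrier counted from the complex of the two partners. Throughout, by bond order is meant the Wiberg bond order in the IAO basis, by charge the IAO charge.

Let us take the climb in order, from the reactant end toward the product end, and stop at the places worth reading. Where do the atoms stand at the near end of the stretch we can follow?

1% into the stretch of the path in which the bonds change, the electronic energy at B3LYP-D3(BJ)/def2-SVP in the gas phase stands at 23.0 kcal/mol above the complex of the two partners; C2-N5 is 2.31 Å long (bond order 0.09), O9-H6 is 1.83 Å long (0.08), C3-O6 is 2.58 Å long (0.04), O6-H6 is 0.97 Å long (0.79), N5-C3 is 1.38 Å long (1.09).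

Those five pairs of atoms stay in view from here on. Next we look for the top of the climb. The transition state lies at 59% of the stretch of the path in which the bonds change. Crossing it means a barrier in electronic energy above the complex of the two partners at B3LYP-D3(BJ)/def2-SVP in the gas phase that comes to 61.9 kcal/mol. Beside it stands a barrier in electronic energy above the complex of the two partners at ωB97M-V/def2-TZVP//B3LYP-D3(BJ)/def2-SVP in the gas phase that comes to 62.3 kcal/mol. As to the height, the blind forecast of 45.0 kcal/mol for the barrier in electronic energy above the complex of the two partners at B3LYP-D3(BJ)/def2-SVP in the gas phase lies 16.9 kcal/mol under the calculated value.

Now the atoms at that saddle point. How do the new bonds to carbon stand there? C2-N5 is further along than C3-O6 at the transition state, and at the transition state, O9-H6 is further along than C3-O6. And what of the two bonds that break? O6-H6 is further along than N5-C3 at the transition state, and at the transition state, C3-O6 and N5-C3 are about equally far along. How do the two bonds at the moving proton compare? O6-H6 and O9-H6 are about equally far along at the transition state. Where, then, does the saddle point stand between the two ends? The blind forecast that the transition state would be late does not hold: judged by how far the bond changes have come, the transition state is central.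

Do the bonds change together or one after the other? Take the proton to begin with. O6-H6 is half changed at 48% of the stretch of the path in which the bonds change, and O9-H6 is half changed at 48% of that stretch. On the sequence at H6, the blind forecast that O6-H6 would change before O9-H6 along the path does not hold: along the path O6-H6 and O9-H6 change together. Then the heavy atoms. Along the path O6-H6 and C2-N5 change together. C3-O6 is half changed at 65% of the stretch of the path in which the bonds change, and N5-C3 is half changed at 73% of that stretch. Along the path N5-C3 lags behind O6-H6. The blind forecast that the proton would move only after the attack of O6 and the migration of N5 does not hold: both bonds at H6 are half changed before either C3-O6 or N5-C3 is. Across the whole stretch, the blind forecast that the path would run in two stages does not hold: the path runs in one stage.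

One more stop remains, on the far side of the saddle point, with the same five pairs of atoms. What do they show there?

74% into the stretch of the path in which the bonds change, the electronic energy at B3LYP-D3(BJ)/def2-SVP in the gas phase stands at 57.8 kcal/mol above the complex of the two partners; C2-N5 is 1.56 Å long (bond order 0.79), O9-H6 is 0.99 Å long (0.75), C3-O6 is 1.56 Å long (0.72), O6-H6 is 1.77 Å long (0.10), N5-C3 is 1.63 Å long (0.61). The point at 74% of that stretch is not the path's end: its energy stands 54.5 kcal/mol above the minimum at the product end of the path. The calculation gives a reaction energy in electronic energy between the minima at the two ends of the path at B3LYP-D3(BJ)/def2-SVP in the gas phase that comes to 3.3 kcal/mol.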